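The forecaster thought first of the amide group in this drawing: `C1CC1/[CH:9]=[CH:5]/[CH:6]=[CH2:8].NC(=O)[CH:2]=[CH2:1]>>NC(=O)[C@H:2]1[CH2:8][CH:6]=[CH:5][C@@H:9](C2CC2)[CH2:1]1`. As drawn, from left to right, this step is a Diels-Alder reaction. Partner A is `[CH2:8]=[CH:6]/[CH:5]=[CH:9]/C1CC1`, which bears C5, C6, C8 and C9, and partner B is `[CH2:1]=[CH:2]C(N)=O`, which bears C1 and C2. Read from the structures, two new bonds must form, C8-C2 and C9-C1, and they close a six-membered ring. C6-C5 rises to a double bond, while C8-C6, C5-C9 and C2-C1 each drop to a single bond. The cyclopropyl group stands on C9 and the amide group on C2, whereas C8 and C1 are bare methylene ends. In the product, C1 lies between the two carbons that bear these groups.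

The forecaster reasoned that the amide carbonyl would pull electron density out of the alkene of partner B. It reasoned that the cyclopropyl group would act as a mild donor toward C8. The forecaster expected the largest orbital coefficients to meet at C9-C1 (probably a mistake, since the donor should put the larger HOMO coefficient of partner A on C8), so it reasoned that this bond should be the shorter of the two at the transition state. C8-C2 should stay longer, because the amide group on C2 would want to keep some distance. The forecaster judged the amide a weaker activator than an ester or an aldehyde, and it judged partner A only mildly activated. It expected a barrier above those of better activated pairs and below those of unactivated ones. The transition state should come early in the progress of the reaction.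

The calculation locates a saddle point with a single imaginary frequency of 472i cm-1. Along the path the bonds change in one stage. Of the stretching of the two forming bonds in the imaginary mode, C8-C2 makes up 50%. Look now at the amide side of the ring being built. The optimised structure has C8-C2 at 2.31 Å at the transition state; the forecast of 2.45 Å for C8-C2 was 0.14 Å too long, which counts as a hit. Across from it, on the cyclopropyl side, stands C9-C1 at 2.17 Å. The forecast of 2.15 Å for C9-C1 was 0.02 Å too short, which counts as a hit. Side by side, C8-C2 at the transition state, 2.31 Å, is longer than C9-C1, 2.17 Å. The finished ring has C8-C2 at 1.56 Å at the product end of the path and C9-C1 at 1.55 Å.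

Next come the orbitals of the two separate molecules. The frontier levels start with the HOMO of partner A at -5.9 eV at B3LYP-D3(BJ)/def2-SVP and the LUMO of partner A at -0.8 eV at B3LYP-D3(BJ)/def2-SVP. Beside them stand the HOMO of partner B at -6.9 eV at B3LYP-D3(BJ)/def2-SVP and the LUMO of partner B at -1.0 eV at B3LYP-D3(BJ)/def2-SVP. Across the pair, the gap from the HOMO of partner A to the LUMO of partner B at B3LYP-D3(BJ)/def2-SVP, 4.9 eV, is smaller than the gap from the HOMO of partner B to the LUMO of partner A at B3LYP-D3(BJ)/def2-SVP, 6.1 eV.

How high is the climb to the saddle point? For what comes now, unless the sentence names something else, read every energy as electronic energy at ωB97M-V/def2-TZVP on geometries from B3LYP-D3(BJ)/def2-SVP in the gas phase and every barrier as measured from the separated molecules. This step's numbers are for its endo transition state. The calculation arrives at a barrier that comes to 18.2 kcal/mol in electronic energy above the separated molecules at ωB97M-V/def2-TZVP//B3LYP-D3(BJ)/def2-SVP in the gas phase. The blind forecast of 17.5 kcal/mol for the barrier in electronic energy above the separated molecules at ωB97M-V/def2-TZVP//B3LYP-D3(BJ)/def2-SVP in the gas phase was 0.7 kcal/mol too low, which counts as a hit. For the step as a whole, the computed figure is a reaction energy of -44.9 kcal/mol in electronic energy between the separate, relaxed molecules of the two sides at ωB97M-V/def2-TZVP//B3LYP-D3(BJ)/def2-SVP in the gas phase.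

The remaining question is how far the bonding has moved at the saddle point. The charges are IAO charges and the bond orders are of Wiberg's kind, in the IAO basis, at B3LYP-D3(BJ)/def2-SVP. The two bonds under construction show a bond order of 0.32 for C8-C2 at the transition state and a bond order of 0.40 for C9-C1. The carbon chain of partner A shows a bond order of 1.39 for C6-C5, a bond order of 1.52 for C8-C6 and a bond order of 1.44 for C5-C9. The alkene of partner B shows a bond order of 1.48 for C2-C1. Between the two molecules, partner A has given up 0.09 e of charge at the transition state, and partner B has taken up 0.09 e of charge at the transition state. The structure has a synchronicity of 0.89 at the transition state. In terms of progress, C8-C2 has made 32% of its change in bond order at the transition state, and C9-C1 has made 40% of its change in bond order. On average the two forming bonds stand at 36% of their change in bond order. The blind forecast that the transition state would be early holds: the saddle point is early.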